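`O=C1NC(=O)[C@@](C[CH2:4][C:2](=O)[N:5]2[CH2:8][CH2:7][CH:1]([c:6]3ccccc3)[CH2:3][CH2:9]2)(C2CC2)N1`

A: Look first at what flanks the ring: the carbonyl carbon C2 bonded to N5, with the chain carbon C4 on its far side, and the phenyl group C6 on C1. Farther along that chain sits another ring bearing a cyclopropyl group.

B: Here is the whole molecule: `O=C1NC(=O)[C@@](C[CH2:4][C:2](=O)[N:5]2[CH2:8][CH2:7][CH:1]([c:6]3ccccc3)[CH2:3][CH2:9]2)(C2CC2)N1`. The moving part reads C9-C3-C1-C7-C8-N5, every atom of the ring that holds N5 and C1.

A: What happens here is a piperidine ring moving out of its chair.

B: Every bond stays in place along the path, and the start and end are drawn alike.

A: The neural network potential OrbMol v2 yielded energies and coordinates. Ahead of that calculation came a blind forecast, written from the drawing and the motion alone.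

B: The forecaster read N5, acylated by C2, as a nitrogen held almost flat against the carbonyl, and judged that this removed part of the torsional strain around the ring bonds at nitrogen and left the ring a little easier to distort than plain cyclohexane. It then set a cost against that gain: the flat nitrogen kept C8 and C9 near the amide plane, where the carbonyl oxygen on one side and the chain at C4 on the other pressed on those ring methylenes, and the forecaster doubted that twisting relieved these contacts much. It placed the phenyl group at C6, at the far end of the ring from N5, as staying pseudo-equatorial in the twist form and adding only a little. It pictured the passage running through a half-chair-like region with the atoms around C1 flattening, and thought the aryl group made that slightly harder. It treated the distant cyclopropyl-bearing ring and its tether as spectators, with gas-phase folding as small noise. On that reasoning it shaded both the barrier and the twist-form penalty slightly down from the cyclohexane values.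

A: What did the calculation find for the ring?

B: The two minima are a chair and a boat-like form. C6 on C1 is equatorial in the starting chair.

A: And the energies?

B: The scale is gas-phase electronic energy, from the starting form. The path climbs over a 9.7 kcal/mol barrier. The path was followed from one initial conformer. Counted from the start, the final form is 7.3 kcal/mol higher. The surface also holds a barrier of 2.4 kcal/mol for the way back.

A: What does N5 do along the path?

B: At the saddle point the sum of the three bond angles at N5 comes to 360°; it is about 360° in the chair and about 360° in the boat-like form. At the transition state the departure from flat about C2-N5 comes to about 0°.

A: And the ring as a whole?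

B: The total pucker of the ring is 0.57 Å in the chair, 0.62 Å at the saddle and 0.76 Å in the boat-like form.

A: What stands behind those energies?

B: The potential was trained to match ωB97M-V with def2-TZVPD.

A: How did the forecast do?

B: The guess for the barrier, 10.0 kcal/mol, proved 0.3 kcal/mol too high. The guess for the end minus the start, 5.0 kcal/mol, came out 2.3 kcal/mol too low.

A: What stayed outside the run?

B: Other ways out of this chair, and the other chair, were not computed.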